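A: Here is the step as drawn: `FC(F)(F)O[C:5]1=[CH:1]CCC[C@@H:6]1[N:7]=[N+:9]=[N-:8]>>FC(F)(F)O[C:5]1=[CH:6]CCC[C@H:1]1[N:8]=[N+:9]=[N-:7]`. On the left, C5 carries the trifluoromethoxy group through its oxygen and is doubly bonded to C1, which bears one hydrogen. C6, the other ring neighbour of C5, bears one hydrogen and the azide group, attached through N7. Three methylene groups complete the ring between C1 and C6. The drawn ring has six carbons.

B: And on the right?

A: The azide group now stands on C1, attached through N8, the terminal nitrogen on the left, and N7 is the terminal one. C5 keeps its oxygen substituent, and its double bond goes to C6. The step drawn here, read from left to right, is a [3,3]-sigmatropic shift of an allylic azide (Winstein rearrangement). The two sides of this step are mirror images of one molecule, which a drawing without stereo marks does not show: the step is degenerate.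

B: Which bonds have to change?

A: N8-C1 forms and N7-C6 breaks. C5-C1 drops to a single bond and C6-C5 rises to a double bond. N9 is the central nitrogen on both sides.

B: Then the open questions. How long are N8-C1 and N7-C6 at the saddle point? How far has each come? Where do the charges go, and how high is the climb?

A: The optimised structure has lengths of 2.15 Å for N8-C1 and 2.15 Å for N7-C6 at the transition state.

B: And how far has each bond changed?

A: Bond orders are Wiberg bond orders in the IAO basis and charges are IAO charges, at B3LYP-D3(BJ)/def2-SVP. Their orders come to an N8-C1 bond order of 0.33 at the transition state and an N7-C6 bond order of 0.33. N8-C1 has made 35% of its change in bond order, and N7-C6 has made 65% of its change in bond order. Along the path N8-C1 lags behind N7-C6. On average the two forming and breaking bonds stand at 50% of their change in bond order at the transition state, and this is a central transition state.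

B: What about the two ring bonds at C5?

A: They stand at a C6-C5 bond order of 1.41 at the transition state and a C5-C1 bond order of 1.41.

B: N8 is bonded only to N9 on the left, and to C1 as well on the right. What happens to the charge on those two atoms of the new bond?

A: The calculation has N8 with a charge of -0.19 e at the reactant end of the path, then N8 with a charge of -0.31 e at the transition state. For the carbon it has C1 with a charge of -0.14 e at the reactant end of the path, then C1 with a charge of -0.04 e at the transition state.

B: How is the motion over the saddle point shared between the two bonds, and does the path pause anywhere?

A: The saddle point has a single imaginary frequency of 311i cm-1. Of the stretching of the two forming and breaking bonds in the imaginary mode, N8-C1 makes up 50%. The path runs in one stage.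

B: Now the energy. How high is the climb?

A: Energies are given in free energy (low modes after Grimme, 1 M) at ωB97M-V/def2-TZVP//B3LYP-D3(BJ)/def2-SVP in the gas phase, unless something else is named, and a barrier is counted from the reactant at its lowest located minimum. The calculation gives a barrier of 26.9 kcal/mol in free energy (low modes after Grimme, 1 M) above the reactant at its lowest located minimum at ωB97M-V/def2-TZVP//B3LYP-D3(BJ)/def2-SVP in the gas phase.

B: And where does the step end?

A: It ends with a 0.0 kcal/mol reaction energy in free energy (low modes after Grimme, 1 M) between the separate, relaxed molecules of the two sides at ωB97M-V/def2-TZVP//B3LYP-D3(BJ)/def2-SVP in the gas phase.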